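In `C[C:4](=O)[O:6]/[CH:8]=[N:3]/c1ccccc1Cl>>C[C:4](=O)[N:3](c1ccccc1Cl)[CH:8]=[O:6]`, an acetyl group, with C4 as its carbonyl carbon and a methyl group beside it, sits on O6, and an ortho-chlorophenyl group sits on N3. As drawn, from left to right, this step is a Mumm rearrangement.

The reactant is an open chain at its reacting atoms: C4 is bonded to O6, O6 to C8, and C8, which bears one hydrogen, is double-bonded to N3. N3 has two neighbours, C8 and a carbon of the aryl ring. The product is an imide: N3 has three carbon neighbours, namely that ring carbon, C4 of the acetyl group, and C8, which is now a formyl carbon with its one hydrogen and a double bond to O6. The new bond on the product side is N3-C4, and the bond that is gone is O6-C4. The acetyl group passes from O6 to N3. C8-O6 rises to a double bond, and C8-N3 drops to a single bond. O6 has C8 as its one neighbour in the product.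

The geometries come from B3LYP-D3(BJ)/def2-SVP and stay the same at both levels; the comparison is of electronic energies in the gas phase; reaction energies are differences between the reactant and the product, each at its lowest located minimum. From B3LYP-D3(BJ)/def2-SVP to B3LYP-D3(BJ)/def2-TZVP this step's reaction energy goes from -18.3 kcal/mol to -16.9 kcal/mol; that is a shift of +1.4 kcal/mol. Over 155 counted steps of this class, shifts run from +1.2 kcal/mol to +2.9 kcal/mol in eight cases of ten, with a median of +2.1 kcal/mol; this step, one of those counted, lies inside that span. For a further step in this class, its reaction energy at B3LYP-D3(BJ)/def2-SVP plus 2.1 kcal/mol stands for the one at B3LYP-D3(BJ)/def2-TZVP; 0.9 kcal/mol is the margin, as far as that span reaches from the median; the margin tells how well the one level can stand in for the other in this class, not how accurate either is. For this step the rule yields -18.3 kcal/mol plus 2.1 kcal/mol, that is -16.2 kcal/mol; the calculation at B3LYP-D3(BJ)/def2-TZVP has -16.9 kcal/mol; the difference, 0.7 kcal/mol, is inside the margin; if the 2.1 kcal/mol is left out, the gap comes to 1.4 kcal/mol.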